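`C[CH:6]=[CH2:5].CC(C)[C:1](=[O:2])[O:3][OH:9]`

A methyl group on C6 and an isopropyl group on C1 are what the drawing puts at the reacting atoms: `C[CH:6]=[CH2:5].CC(C)[C:1](=[O:2])[O:3][OH:9]>>C[C@H:6]1[CH2:5][O:9]1.CC(C)[C:1]([OH:2])=[O:3]`. The step drawn here, read from left to right, is an epoxidation of an alkene by a peracid (the Prilezhaev reaction). On the left stand two neutral molecules. One is propene, `[CH2:5]=[CH:6]C`, an alkene with C5 as its methylene end and C6 as the carbon that bears the methyl group. The other is the peracid, `CC(C)[C:1](=[O:2])[O:3][OH:9]`, in which a chain runs from C1 through O3 and O9 to H9, and O2 is doubly bonded to C1. O9 is the outer oxygen of the peroxide link, and O3 is the inner one. On the right stand two neutral molecules as well: methyloxirane, `C[C@H:6]1[CH2:5][O:9]1`, and isobutyric acid, `CC(C)[C:1](=[O:3])[OH:2]`. C5-O9 and C6-O9 are new bonds, and they close a three-membered ring of C5, C6 and O9. C5-C6 drops to a single bond. O9-O3 breaks, and O9-H9 breaks too. H9-O2 is the third new bond, and O2 is the hydroxyl oxygen of the acid. C1-O2 drops to a single bond, while O3-C1 rises to a double bond, and O3 is the carbonyl oxygen of the acid. C6 is a stereocentre in methyloxirane, drawn with one configuration. The class is one in which two molecules become two others; everything here is at B3LYP-D3(BJ)/def2-SVP in the gas phase, the geometries and harmonic frequencies too; both reaction energies are taken between the separate, relaxed molecules of the two sides, the reactant side's energy being taken off the product side's; free energies are for ideal gases at 298.15 K, each species at 1 atm. The electronic reaction energy of this step, -47.8 kcal/mol, becomes -45.7 kcal/mol in free energy: the correction amounts to +2.1 kcal/mol. By itself the entropy term is +0.9 kcal/mol: no molecule is gained or lost, so little free motion is traded for vibration or back; beside the entropy term stands +1.2 kcal/mol of zero-point energy and thermal enthalpy. Across all classes, over 2,071 computed steps in which two molecules become two others (none larger than 23 non-hydrogen atoms), the corrections centre on a median of +1.9 kcal/mol, with four in five between +0.1 kcal/mol and +3.7 kcal/mol; so a step of no known class is estimated by its electronic reaction energy plus 1.9 kcal/mol, with 1.8 kcal/mol as the margin. A step run backwards has the opposite correction, though, so that estimate holds only for steps like those counted. +1.9 kcal/mol is the median correction of 503 counted steps of this one class; four in five of them lie from +1.4 kcal/mol to +2.4 kcal/mol; the step told here stands inside that range. The finer rule puts the reaction energy in free energy of a further step of the class at its electronic reaction energy plus 1.9 kcal/mol, margin 0.5 kcal/mol (how far that range reaches from its median); it is the correction's spread that the margin measures: how accurate the reaction energy is at this level is another matter. For this step the coarser estimate is -45.9 kcal/mol, the computed value -45.7 kcal/mol: 0.2 kcal/mol away, inside the coarser rule's margin of 1.8 kcal/mol. By the class's median, -47.8 kcal/mol plus 1.9 kcal/mol, the estimate for this step is -45.9 kcal/mol: a gap of 0.2 kcal/mol to the computed -45.7 kcal/mol, inside the class's margin of 0.5 kcal/mol; of the two rules neither lands nearer.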